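Notes to self on the allyl aryl ether `[CH2:5]=[CH:9][CH2:11][O:6][c:10]1[cH:7][cH:8][cH:2]cc1Br` going to the dienone `[CH2:11]=[CH:9][CH2:5][C@H:7]1[CH:8]=[CH:2]C=C(Br)[C:10]1=[O:6]`. Reading the drawing: O6 sits on ring carbon C10 and carries the allyl chain C11, C9, C5. One neighbour of C10 in the ring bears bromine; the other neighbour, C7, bears only hydrogen. O6-C11 breaks and C7-C5 forms. In the drawn product C10-O6 rises to a double bond, C11-C9 rises to a double bond, and C9-C5 drops to a single bond. Six of the labelled atoms make up the ring at the transition state, in the boat shape, and C8-C2 lies outside that ring.

What would one say with the structures alone? The forecaster reasoned that the carbon-oxygen bond has to be largely given up while the ring gives up its delocalization. It thought the new carbon-carbon bond and the growing carbonyl would repay only part of that cost. The boat shape was expected to cost extra over a chair through eclipsing and poorer alignment of the allyl part over the ring. The forecaster judged the bromine to be remote from C7, so it should neither help nor hurt much. For the reaction energy, the forecaster argued that the lost ring delocalization should outweigh the usual gain of an ether-to-ketone shift, so the dienone should lie above the ether.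

Convention before any energy: barriers are counted from the reactant at its lowest located minimum; unless something else is named they are given in electronic energy, in the gas phase, at ωB97M-V/def2-TZVP//B3LYP-D3(BJ)/def2-SVP. For this saddle point the calculation gives a 43.6 kcal/mol barrier in electronic energy above the reactant at its lowest located minimum at ωB97M-V/def2-TZVP//B3LYP-D3(BJ)/def2-SVP in the gas phase. The blind forecast of 38.0 kcal/mol for the barrier in electronic energy above the reactant at its lowest located minimum at ωB97M-V/def2-TZVP//B3LYP-D3(BJ)/def2-SVP in the gas phase came out 5.6 kcal/mol too low. The dienone side comes with a 9.7 kcal/mol reaction energy in electronic energy between the separate, relaxed molecules of the two sides at ωB97M-V/def2-TZVP//B3LYP-D3(BJ)/def2-SVP in the gas phase. On that number, the blind forecast of 6.0 kcal/mol for the reaction energy in electronic energy between the separate, relaxed molecules of the two sides at ωB97M-V/def2-TZVP//B3LYP-D3(BJ)/def2-SVP in the gas phase came out 3.7 kcal/mol too low.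

Now the other ways of quoting the same saddle point. With another starting point for the count, I get a 42.8 kcal/mol barrier in electronic energy above the minimum at the reactant end of the path at ωB97M-V/def2-TZVP//B3LYP-D3(BJ)/def2-SVP in the gas phase. Next the level of theory: on the geometries optimised at B3LYP-D3(BJ)/def2-SVP, the saddle point's and those of the minima on both sides, the barrier in electronic energy above the reactant at its lowest located minimum in the gas phase comes to 36.3 kcal/mol at B3LYP-D3(BJ)/def2-SVP, 38.5 kcal/mol at B3LYP/6-31G(d), 34.2 kcal/mol at B3LYP-D3(BJ)/6-31G(d), 43.0 kcal/mol at ωB97X-D/def2-TZVP and 43.6 kcal/mol at ωB97M-V/def2-TZVP. Against the geometry's own level, in electronic energy in the gas phase, the change from B3LYP-D3(BJ)/def2-SVP to ωB97X-D/def2-TZVP//B3LYP-D3(BJ)/def2-SVP raises the barrier, counted from the reactant at its lowest located minimum, by 6.7 kcal/mol. With the pair of small-basis variants, in electronic energy in the gas phase, the change from B3LYP-D3(BJ)/def2-SVP to B3LYP/6-31G(d)//B3LYP-D3(BJ)/def2-SVP raises the barrier, counted from the reactant at its lowest located minimum, by 2.2 kcal/mol (this shift includes the effect of dropping the dispersion correction), and in electronic energy in the gas phase, the change from B3LYP-D3(BJ)/def2-SVP to B3LYP-D3(BJ)/6-31G(d)//B3LYP-D3(BJ)/def2-SVP lowers the barrier, counted from the reactant at its lowest located minimum, by 2.2 kcal/mol. Solvent models to finish. For acetonitrile, going from the gas phase to a conductor-like polarizable continuum model of acetonitrile at B3LYP-D3(BJ)/def2-SVP, in electronic energy, lowers the barrier, counted from the reactant at its lowest located minimum, by 2.4 kcal/mol, and going from the gas phase to the SMD (solvation model based on density) continuum model of acetonitrile at B3LYP-D3(BJ)/def2-SVP, in electronic energy, lowers the barrier, counted from the reactant at its lowest located minimum, by 1.8 kcal/mol. For toluene, going from the gas phase to a conductor-like polarizable continuum model of toluene at B3LYP-D3(BJ)/def2-SVP, in electronic energy, lowers the barrier, counted from the reactant at its lowest located minimum, by 1.3 kcal/mol, and going from the gas phase to the SMD (solvation model based on density) continuum model of toluene at B3LYP-D3(BJ)/def2-SVP, in electronic energy, moves the barrier, counted from the reactant at its lowest located minimum, by 0.9 kcal/mol, which counts as about the same.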